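`C[C:4](C)=[CH:6]N.C=[C:2](C)[NH:8]N`

The bonds to be made and broken, C2-C6, N8-C4 and N8-C2, are labelled in the reaction `C[C:4](C)=[CH:6]N.C=[C:2](C)[NH:8]N>>C=[C:2](C)[C@@H:6](N)[C:4](C)(C)[NH:8]N`. This step is classed by the bonds that change in it: a carbon-carbon bond forms, a carbon-nitrogen bond forms, a carbon-nitrogen bond breaks and a carbon-carbon double bond becomes a single bond; the other members are steps that start from two molecules, taken from a public data set and computed anew, that share this pattern. For the class it counts which bonds change and which of them share an atom, nothing else in the molecules; no member has more than 10 non-hydrogen atoms. One reactant is an enamine: C4 carries two methyl groups and a double bond to C6, and C6 carries one hydrogen and an amino group. The other is a hydrazine with an alkene on nitrogen: N8 carries one hydrogen and an amino group and is bonded to C2, and C2 carries a methyl group and a methylene end through a double bond. Both reactants have a carbon-carbon double bond; in the step C4-C6 drops to a single bond. C2-C6 forms between the alkene carbon of the hydrazine that bears nitrogen and the enamine carbon that bears the amino group. N8-C2 breaks and N8-C4 forms, which carries N8 from C2 to the dimethyl-substituted carbon of the enamine. At the saddle point C2, C6, C4 and N8 are the four atoms of the reacting ring, joined in that order. The product bears at C2 the methyl group, the methylene end and C6; at C6, now a stereocentre, a hydrogen, the amino group, C2 and C4; at C4 two methyl groups, C6 and N8; and at N8 a hydrogen, the amino group and C4. Barriers from the separated molecules, in electronic energy, in the gas phase, on geometries optimised at B3LYP-D3(BJ)/def2-SVP. From B3LYP/def2-SVP to B3LYP-D3(BJ)/def2-SVP this step's barrier goes from 67.6 kcal/mol to 57.2 kcal/mol: by -10.4 kcal/mol. Of its class 217 steps are computed alike: for them that move has a median of -7.1 kcal/mol, and eight of ten lie between -9.3 kcal/mol and -5.9 kcal/mol: this step lies under the lower end of that span. For a next step of this class computed alike, add the class's median to its barrier at B3LYP/def2-SVP and allow 2.2 kcal/mol either way for the barrier at B3LYP-D3(BJ)/def2-SVP: eight of ten or more of the counted steps lay inside. 10.4 kcal/mol is this step's miss with nothing added, 3.3 kcal/mol its miss with the median added (67.6 kcal/mol gives 60.5 kcal/mol, against 57.2 kcal/mol at B3LYP-D3(BJ)/def2-SVP); the second is outside the allowance. The 217 steps counted include this step.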